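`O=[S:4]1(=O)[CH2:9][C:6](c2ccccc2F)=[C:5](C(F)(F)F)[CH2:1]1>>O=[S:4]=O.Fc1ccccc1[C:6](=[CH2:9])[C:5](C(F)(F)F)=[CH2:1]`

`O=[S:4]1(=O)[CH2:9][C:6](c2cccc(Cl)c2)=[C:5](C(F)(F)F)[CH2:1]1>>O=[S:4]=O.FC(F)(F)[C:5]([C:6](c1cccc(Cl)c1)=[CH2:9])=[CH2:1]`

The pair shown is made of two reactions of a single class: from left to right as drawn, a cheletropic loss of sulfur dioxide from a 3-sulfolene to a diene each time.

The one change between the 2-fluorophenyl member and the 3-chlorophenyl member is the aryl group on C6: 2-fluorophenyl in the one, 3-chlorophenyl in the other. On the left-hand side of each reaction stands a single molecule, a five-membered ring of S4, C9, C6, C5 and C1, with a double bond between C6 and C5 and two oxygens on S4. On the right-hand side stand two molecules: sulfur dioxide, which holds S4 and its two oxygens, and an open-chain diene, which holds the four carbons C9, C6, C5 and C1. The bond changes are alike in both reactions. C9-S4 breaks and C1-S4 breaks, so the ring is gone. C9-C6 rises to a double bond. C5-C1 rises to a double bond. C6-C5 drops to a single bond. On each side of each reaction the aryl group is bonded to C6, itself an atom whose bonds change. The halogen stands off that atom on the aryl ring: the fluorine three bonds from C6 in the 2-fluorophenyl member, the chlorine four bonds from C6 in the 3-chlorophenyl member.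

A difference of 1.0 kcal/mol or less is too close to call; above that, the lower reaction energy is the more negative or less positive one; reactants and products keep the structures optimised at B3LYP-D3(BJ)/def2-SVP, where their harmonic frequencies are computed as well; the reaction energies compared come from the single level B3LYP-D3(BJ)/def2-SVP, for the gas phase; either member's reaction energy is a difference between the separate, relaxed molecules of the two sides: right-hand side less left-hand side; in the free energies the temperature is 298.15 K and each molecule is an ideal gas at 1 atm; both reactions split one molecule into two; the entropy gained with the new free motion enters only the free energy, with a minus sign.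

The 2-fluorophenyl member's reaction energy in electronic energy amounts to 8.8 kcal/mol, the 3-chlorophenyl member's to 7.7 kcal/mol: the 3-chlorophenyl member is lower in reaction energy by 1.1 kcal/mol.

Taken in free energy, the reaction energy is -7.6 kcal/mol in the 2-fluorophenyl member's case and -8.6 kcal/mol in the 3-chlorophenyl member's; with a difference of 1.0 kcal/mol no lower member is named.

The 3-chlorophenyl member's reaction energy less the 2-fluorophenyl member's equals the energy of an exchange on paper, in which the 3-chlorophenyl member's reaction runs forwards and the 2-fluorophenyl member's backwards.

The shifts from electronic energy to free energy are -16.4 kcal/mol (the 2-fluorophenyl member) and -16.3 kcal/mol (the 3-chlorophenyl member); the difference reads -1.1 kcal/mol in electronic energy and -1.0 kcal/mol in free energy and so changes by 0.1 kcal/mol.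

Within the class (365 counted pairs from 285 reactions), a pair's difference changes by a median of 0.4 kcal/mol, against 16.4 kcal/mol for a reaction energy alone, both as sizes; in eight pairs out of ten the change is 0.8 kcal/mol or less; 269 pairs can be ranked in electronic energy, and in free energy the ranking is unchanged in 248, reversed in none and lost, as too close, in 21; this pair was itself counted.

Looking ahead to the next pair of this class, take the difference in free energy to be its value in electronic energy: within 0.8 kcal/mol of that value eight times out of ten; the ranking is kept in 248 of 269 ranked pairs; the 0.4 kcal/mol of a difference compares with 16.4 kcal/mol for a reaction energy on its own: at least double; the counts compare one setting with the other and give no verdict on the harmonic treatment.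

In this pair the difference changes by 0.1 kcal/mol, within the rule's 0.8 kcal/mol; the 3-chlorophenyl member lies lower in electronic energy, while in free energy no lower member can be named.

How often such an estimate holds was counted on some computed cases of the class; for further cases it may hold less often.

The electronic reaction energies are better taken from ωB97M-V/def2-TZVP, which on the same geometries gives +17.1 kcal/mol for the 2-fluorophenyl member and +16.2 kcal/mol for the 3-chlorophenyl member.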